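Start with what sits where in the drawing, and read this reaction with me: `N/[CH:3]=[N:6]\[CH:8](O)[OH:1]>>N[CH:3](/[N:6]=[CH:8]/O)[OH:1]`. On the left, C3 carries an amino group and one hydrogen, and it is double-bonded to N6. N6 has just two heavy neighbours, C3 and C8, and it carries no hydrogen on either side of the arrow. C8 carries one hydrogen and two hydroxyl groups. One of those hydroxyl groups has its oxygen labelled O1, and that is the atom to watch.

Now the right-hand side. C3 still has its amino group, and it now holds O1 as well. C8 is left with one hydroxyl group. Both sides contain the same atoms, so this is one molecule rearranging. What has to happen, then? The oxygen O1 moves from C8 to C3, across N6. C8-O1 breaks and C3-O1 forms. C3-N6 drops to a single bond, and C8-N6 rises to a double bond. What shape do the reacting atoms make on the way? They form a ring of four atoms: O1, C3, N6 and C8.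

What might you make of this with no computer at hand? The forecaster reasoned that O1 would have to bridge C3 and C8 across N6. It thought this bridge electronically awkward. A high barrier was expected, because the oxygen would bind two carbons separated by one atom while the double bond shifted. The second hydroxyl group on C8 should stabilise positive character as O1 departs. The forecaster expected C8-O1 to lengthen first, with C3-O1 closing behind it. The forecaster assumed that the two ends of the path would lie roughly level in energy, so the transition state should sit near the middle. With one bridging saddle and no intermediate, the path should run in a single stage.

Now let us walk the path and see what the calculation has to say. Two conventions come along with us. Unless something else is named, an energy here is an electronic energy at B3LYP-D3(BJ)/def2-SVP in the gas phase, and a barrier is counted from the minimum at the reactant end of the path. By bond order is meant the Wiberg bond order in the IAO basis.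

What do you look at in the molecule? You look at O1 and its two distances, one to C8 and one to C3. Take this point on the climb: at 4% of the stretch of the path in which the bonds change the electronic energy at B3LYP-D3(BJ)/def2-SVP in the gas phase is 33.8 kcal/mol above the minimum at the reactant end of the path, with C3-O1 at 2.38 Å (bond order 0.05), C8-O1 at 1.57 Å (0.83).

Next, go to the top of the climb. Where does the transition state lie? The transition state comes at 47% of the stretch of the path in which the bonds change. As to its place on the path, the blind forecast that the transition state would be central holds: judged by how far the bond changes have come, the transition state is central.

How high does that saddle stand? The climb to it is a barrier in electronic energy above the minimum at the reactant end of the path at B3LYP-D3(BJ)/def2-SVP in the gas phase that comes to 59.1 kcal/mol. Beside it stands a barrier in electronic energy above the minimum at the reactant end of the path at ωB97M-V/def2-TZVP//B3LYP-D3(BJ)/def2-SVP in the gas phase that comes to 60.2 kcal/mol. The blind forecast of 44.0 kcal/mol for the barrier in electronic energy above the minimum at the reactant end of the path at B3LYP-D3(BJ)/def2-SVP in the gas phase came out 15.1 kcal/mol too low.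

Now cross to the far side of the saddle and keep your eye on the same oxygen. Its two distances are again the ones to read: at 76% of the stretch of the path in which the bonds change the electronic energy at B3LYP-D3(BJ)/def2-SVP in the gas phase is 48.2 kcal/mol above the minimum at the reactant end of the path, with C3-O1 at 1.77 Å (bond order 0.66), C8-O1 at 2.18 Å (0.11). At 76% of that stretch the path is not yet at its end: the energy there lies 39.4 kcal/mol above the minimum at the product end of the path. For the whole step the calculation gives a reaction energy in electronic energy between the minima at the two ends of the path at B3LYP-D3(BJ)/def2-SVP in the gas phase that comes to 8.8 kcal/mol. At this level of theory the step is more uphill than the forecaster's guess of roughly level ends.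

How many stages does the whole path have? The blind forecast that the path would run in one stage holds: the path has a single stage. And the sequence of the two carbon-oxygen bonds? The forecast that C8-O1 would change before C3-O1 along the path has the numbers leaning in its favour: the bond orders put C8-O1 ahead, though the lead is not wide enough on every measure for a firm call.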